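The ring to look at is the one the reacting atoms form at the saddle point of `C/[CH:7]=[N:1]/[CH2:9]C.[H]/[N:5]=[CH:2]/C>>C[CH:2]([NH2:5])[CH:7](C)/[N:1]=[CH:9]\C`: six atoms, running C7, N1, C9, H9, N5, C2 and back to C7.

Start with the two molecules as drawn. In `C/[CH:7]=[N:1]/[CH2:9]C`, C7 carries a methyl group and a double bond to N1, and N1 is joined to C9, which holds a methyl group and the hydrogen H9. In `[H]/[N:5]=[CH:2]/C`, C2 carries a methyl group and a double bond to N5, and N5 holds a hydrogen of its own.

The changes can be counted off the drawing. C7-C2 forms and joins the two molecules. N5-H9 forms and C9-H9 breaks, so H9 crosses from carbon to nitrogen. C2-N5 drops to a single bond, which leaves an amino group on C2. C7-N1 drops to a single bond, and C9-N1 rises to a double bond. The result is `C[CH:2]([NH2:5])[CH:7](C)/[N:1]=[CH:9]\C`.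

How high is this saddle point, and how far does that number differ from one level to another? The saddle point and the minima on both sides were optimised at B3LYP-D3(BJ)/def2-SVP. Every other level named below is a single point on those structures, so the atoms stay where they are and only the energy is worked out anew. For anyone who picks a barrier out of a paper, this is the practical question: what does the choice of level alone do to the figure?

For the figures here, barriers are counted from the separated molecules; unless something else is named they are given in electronic energy, in the gas phase, at B3LYP-D3(BJ)/def2-SVP.

Take the shifts before the barriers, beginning with the level whose name stands closest to that of the geometry's own.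

Set against B3LYP-D3(BJ)/def2-SVP, B3LYP/def2-SVP//B3LYP-D3(BJ)/def2-SVP raises the barrier, counted from the separated molecules, by 8.3 kcal/mol, both in electronic energy in the gas phase.

Next comes a level with another functional and another basis set.

Set against B3LYP-D3(BJ)/def2-SVP, M06-2X/def2-TZVP//B3LYP-D3(BJ)/def2-SVP raises the barrier, counted from the separated molecules, by 7.6 kcal/mol, both in electronic energy in the gas phase.

A third functional on that same basis set comes last.

Set against B3LYP-D3(BJ)/def2-SVP, ωB97M-V/def2-TZVP//B3LYP-D3(BJ)/def2-SVP raises the barrier, counted from the separated molecules, by 10.2 kcal/mol, both in electronic energy in the gas phase.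

Now the barriers themselves, in that same order, beginning from the geometry's own level. The calculation gives a barrier of 24.7 kcal/mol in electronic energy above the separated molecules at B3LYP-D3(BJ)/def2-SVP in the gas phase. Next to it stands a barrier of 32.9 kcal/mol in electronic energy above the separated molecules at B3LYP/def2-SVP//B3LYP-D3(BJ)/def2-SVP in the gas phase. The third figure is a barrier of 32.3 kcal/mol in electronic energy above the separated molecules at M06-2X/def2-TZVP//B3LYP-D3(BJ)/def2-SVP in the gas phase. The last is a barrier of 34.9 kcal/mol in electronic energy above the separated molecules at ωB97M-V/def2-TZVP//B3LYP-D3(BJ)/def2-SVP in the gas phase.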